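You have a three-carbon chain with a hydroxyl group at one end and an aldehyde group at the other, as drawn in `[OH:7][CH2:4][CH2:9][CH:2]=[O:6]>>[OH:6][CH:2]=[CH2:9].[O:7]=[CH2:4]`. The steps of one class all share one pattern of changing bonds between the same elements; in this step a hydrogen-oxygen bond forms, a carbon-carbon bond breaks, a hydrogen-oxygen bond breaks, a carbon-carbon single bond becomes a double bond, a carbon-oxygen single bond becomes a double bond and a carbon-oxygen double bond becomes a single bond; the members are steps that start from one molecule, taken from two public data sets and computed anew. Of a structure only the changing bonds, and which of them have an atom in common, decide on membership; 10 non-hydrogen atoms is the largest member's size.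

What exactly is the starting molecule? It is the hydroxy aldehyde `[O:6]=[CH:2][CH2:9][CH2:4][OH:7]`, and you can read its atoms along the chain. O7 carries H7 and is bonded to C4, a methylene carbon. C4 is joined to C9, another methylene carbon, and C9 is joined to C2, the aldehyde carbon, which bears one hydrogen and a double bond to O6.

Which bonds change? Start between the two methylene carbons: C4-C9 breaks, and the chain comes apart there. Now look at the hydroxyl end. The O7-H7 bond breaks, and O7-C4 rises to a double bond. Turn to the aldehyde end. The O6-H7 bond forms, C2-O6 drops to a single bond, and C9-C2 rises to a double bond. At the saddle point, the reacting atoms form a ring of six atoms.

What do you get? You get two molecules from one: the enol `[CH2:9]=[CH:2][OH:6]`, in which C2 bears a hydroxyl group made of O6 and the former H7 and C9 is now a methylene end, and formaldehyde `[CH2:4]=[O:7]`, in which C4 bears two hydrogens and a double bond to O7.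

In this class one molecule passes through the saddle point; level, geometries and harmonic frequencies: B3LYP-D3(BJ)/def2-SVP; an ideal gas, 298.15 K, 1 atm; barriers count from the minimum at the reactant end of the path. Three terms lead from the electronic barrier to the free energy of activation: zero-point energy, thermal enthalpy, and minus the temperature times the entropy, each as a change. This step's barrier goes from 35.5 kcal/mol in electronic energy to 32.2 kcal/mol in free energy: by -3.3 kcal/mol. 31 steps counted for the class: a median correction of -3.6 kcal/mol, four in five between -4.3 kcal/mol and -1.4 kcal/mol; this step's correction lies inside that range. On a further step of the class take 3.6 kcal/mol off the electronic barrier and keep a margin of 2.2 kcal/mol: that held in at least four of five counted steps. On this step the rule predicts 31.9 kcal/mol, the calculation finds 32.2 kcal/mol, 0.3 kcal/mol away, inside the margin.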